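What happens to the bonds, and how high does the energy climb, along the path of `CC[C@:4](C1CC1)([C:6](=[O:8])[O-:5])[N+:7](=[O:2])[O-:10]>>CC[C:4](C1CC1)=[N+:7]([O-:2])[O-:10].[C:6](=[O:8])=[O:5]`?

Let us take it slowly and begin at the reactant end, reading the anion as it is drawn. C4 carries an ethyl group, a cyclopropyl ring, the carboxylate carbon C6 and the nitro nitrogen N7, and it is drawn as a stereocentre. C6 is joined to O8 by a double bond and to O5 by a single bond, and O5 carries a minus sign. N7 carries a plus sign. It is joined to O2 by a double bond and to O10 by a single bond, and O10 carries a minus sign.

Now read the other side of the arrow, atom by atom. C6, O5 and O8 stand apart there as carbon dioxide. C4 has three neighbours on that side: the ethyl group, the cyclopropyl ring and N7. O2 and O10 both carry a minus sign. So C6-C4 breaks. O5-C6 rises to a double bond. C4-N7 rises to a double bond, and N7-O2 drops to a single bond.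

As drawn, from left to right, this step is a loss of carbon dioxide from a nitroacetate anion.

Now the calculation comes in. The level is B3LYP-D3(BJ)/ma-def2-SVP (with p functions on hydrogen) in a conductor-like polarizable continuum model of water, the energies are given in electronic energy and a barrier is counted from the minimum at the reactant end of the path, unless something else is named; the geometries were optimised in that medium too. Charges are IAO charges and bond orders are Wiberg bond orders in the IAO basis.

Look at C6-C4, the bond that breaks. 6% of the way along the stretch of the path in which the bonds change, the electronic energy at B3LYP-D3(BJ)/ma-def2-SVP (with p functions on hydrogen) in a conductor-like polarizable continuum model of water lies 3.0 kcal/mol above the minimum at the reactant end of the path; C6-C4 measures 1.64 Å (bond order 0.80).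

At what place on the path does C6-C4 pass the middle of its change? C6-C4 has made half of its change by 52% of the stretch of the path in which the bonds change.

Where does the transition state lie? The transition state is reached at 69% of that stretch.

Look at C6-C4 again, at that place. 69% of the way along the stretch of the path in which the bonds change, the electronic energy at B3LYP-D3(BJ)/ma-def2-SVP (with p functions on hydrogen) in a conductor-like polarizable continuum model of water lies 13.3 kcal/mol above the minimum at the reactant end of the path; C6-C4 measures 2.25 Å (bond order 0.24).

From the point at 69% of that stretch the energy has 6.3 kcal/mol yet to fall to the minimum at the product end of the path. The calculation gives a 7.0 kcal/mol reaction energy at B3LYP-D3(BJ)/ma-def2-SVP (with p functions on hydrogen) in a conductor-like polarizable continuum model of water, in electronic energy, between the minima at the two ends of the path.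

How high is the barrier on this path? The climb comes out as a barrier of 13.3 kcal/mol at B3LYP-D3(BJ)/ma-def2-SVP (with p functions on hydrogen) in a conductor-like polarizable continuum model of water, in electronic energy, above the minimum at the reactant end of the path. Beside it stands a barrier of 18.5 kcal/mol at ωB97M-V/def2-TZVP//B3LYP-D3(BJ)/ma-def2-SVP (with p functions on hydrogen) in a conductor-like polarizable continuum model of water, in electronic energy, above the minimum at the reactant end of the path.

Along the path the bonds change in one stage.

And how far has the breaking bond C6-C4 changed at the transition state? At the transition state the breaking bond stands at 72% of its change in bond order; under 40% counts as early and over 60% as late, so it is late; the per cent of the stretch measures something else, the place on the way.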